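Which bonds have to be made and which broken, by atom label, is the question to put to this reaction: `C[NH:9]C(N)(N)[C:8](=O)[CH3:1]>>C[NH+:9](C(N)(N)[C-:8]=O)[CH3:1]`. Sorted by what happens to the bonds, this step stands with steps that start from one molecule, from two public data sets, recomputed alike, in which likewise a carbon-nitrogen bond forms and a carbon-carbon bond breaks. For the class it counts which bonds change and which of them share an atom, nothing else in the molecule; no member has more than 10 non-hydrogen atoms.

C1-N9 forms and C1-C8 breaks, and these two bonds share C1, a methyl carbon. The reactant, `C[NH:9]C(N)(N)[C:8]([CH3:1])=O`, is a neutral methyl ketone. Its carbonyl carbon C8 carries the oxygen, the methyl carbon C1 and an unlabelled carbon. That unlabelled carbon has four neighbours: C8, N9 and two amino groups. N9 is a secondary amine nitrogen, with one hydrogen, a methyl group of its own and the unlabelled carbon as its three partners. N9 and C8 are both bonded to that carbon, and in the reactant C1 is bonded to C8 and to no other heavy atom. In the product, `C[NH+:9]([CH3:1])C(N)(N)[C-:8]=O`, C1-N9 is the new bond: N9 now bears two methyl groups, one hydrogen, the unlabelled carbon and a formal positive charge, while C8 bears the oxygen, the unlabelled carbon and a formal negative charge.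

Both barriers are electronic energies in the gas phase, counted from the minimum at the reactant end of the path, on geometries from B3LYP-D3(BJ)/def2-SVP. +5.9 kcal/mol: by so much this step's barrier moves from B3LYP-D3(BJ)/def2-SVP, 92.6 kcal/mol, to ωB97M-V/def2-TZVP, 98.5 kcal/mol. For that change the class's median is -1.9 kcal/mol over 297 steps computed alike; eight of ten lie between -5.2 kcal/mol and +5.7 kcal/mol; this step lies over the upper end of that span. The class moves by -1.9 kcal/mol in the median, by less than its allowance; on a single step the median may help or not; for a next step computed alike expect the barrier at ωB97M-V/def2-TZVP within 7.6 kcal/mol of its barrier at B3LYP-D3(BJ)/def2-SVP plus the class's median: eight of ten or more of the counted steps lay inside. With nothing added this step's barriers at B3LYP-D3(BJ)/def2-SVP and at ωB97M-V/def2-TZVP lie 5.9 kcal/mol apart; the class's median added gives a sum of 90.7 kcal/mol, 7.8 kcal/mol away: outside the allowance; here the barrier at B3LYP-D3(BJ)/def2-SVP taken as it is lies nearer than the sum. This step is itself among the 297 steps counted.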